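I begin with the forecaster's first thought on seeing the structures, and with the drawing itself: `O=[N+:5]([O-])[C@H:3](c1ccco1)[C:8](=[O:9])[O-:1]>>[O:9]=[C:8]=[O:1].[O-][N+:5]([O-])=[CH:3]c1ccco1`.

As drawn, from left to right, this step is a loss of carbon dioxide from a nitroacetate anion.

I read the drawing before anything else. C3 carries a hydrogen, a furyl ring, a nitro group through N5, and the carboxylate carbon C8. C8-C3 breaks. C8 leaves with O9 and O1 as carbon dioxide. On the right, C3 is drawn with a double bond to N5, O1-C8 has become a double bond, and the double bond from N5 to oxygen has become single. Each side carries one net negative charge.

The forecaster reasoned that the electron pair of the broken bond would stay on C3. It reasoned that the nitro group would take up the negative charge as the bond lengthened. The forecaster thought that the furyl ring would spread that charge further. Both substituents should lower the cost of the cleavage. The forecaster concluded that the charge would never sit on a poorly stabilised centre. The forecaster inferred a definite barrier from this.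

Then the geometry. The forecaster judged that the saddle point would need no near-complete separation of the two carbons. The forecaster pictured C3 starting to planarize and the carboxylate starting to flatten. It inferred a definite stretch of the breaking bond from that picture. Carbon dioxide should still be bound at that stage, and charge transfer should be partly done. The forecaster concluded that the transition state would be central.

Those are the expectations. I turn to the calculation now, one item at a time, and I commit to each before moving on.

My opening item is the breaking bond. The optimised reactant has C8-C3 at 1.59 Å at the reactant end of the path. The calculation locates a saddle point with a single imaginary frequency of 364i cm-1. It has C8-C3 at 2.12 Å at the transition state. The forecast of 2.05 Å for C8-C3 proved 0.07 Å too short, which counts as a hit.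

Now the height of the climb, and I fix the terms: the setting, unless another is named: enthalpy, ωB97M-V/def2-TZVP//B3LYP-D3(BJ)/ma-def2-SVP (with p functions on hydrogen), a conductor-like polarizable continuum model of water, with a barrier measured from the minimum at the reactant end of the path; the geometries were optimised in that medium too.

I want the effect of the continuum on the climb next, one medium at a time. Going from the gas phase to a conductor-like polarizable continuum model of dichloromethane at B3LYP-D3(BJ)/ma-def2-SVP (with p functions on hydrogen), both on the geometries optimised in a conductor-like polarizable continuum model of water, in electronic energy, raises the barrier, counted from the reactant at its lowest located minimum, by 6.9 kcal/mol. Going from the gas phase to a conductor-like polarizable continuum model of acetonitrile at B3LYP-D3(BJ)/ma-def2-SVP (with p functions on hydrogen), both on the geometries optimised in a conductor-like polarizable continuum model of water, in electronic energy, raises the barrier, counted from the reactant at its lowest located minimum, by 7.6 kcal/mol. Going from the gas phase to a conductor-like polarizable continuum model of water at B3LYP-D3(BJ)/ma-def2-SVP (with p functions on hydrogen), both on the geometries optimised in a conductor-like polarizable continuum model of water, in electronic energy, raises the barrier, counted from the reactant at its lowest located minimum, by 7.7 kcal/mol.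

Now the barrier itself, functional by functional. With the saddle point and the minima on both sides kept as optimised at B3LYP-D3(BJ)/ma-def2-SVP (with p functions on hydrogen), the barrier in enthalpy above the minimum at the reactant end of the path in a conductor-like polarizable continuum model of water comes to 9.0 kcal/mol at B3LYP-D3(BJ)/ma-def2-SVP (with p functions on hydrogen), 7.0 kcal/mol at B3LYP-D3(BJ)/def2-TZVP, 9.6 kcal/mol at PBE0-D3(BJ)/def2-TZVP, 12.1 kcal/mol at ωB97X-D/def2-TZVP and 13.4 kcal/mol at ωB97M-V/def2-TZVP. The blind forecast of 20.0 kcal/mol for the barrier in enthalpy above the minimum at the reactant end of the path at ωB97M-V/def2-TZVP//B3LYP-D3(BJ)/ma-def2-SVP (with p functions on hydrogen) in a conductor-like polarizable continuum model of water proved 6.6 kcal/mol too high.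

Where does the step end? The calculation gives a 3.5 kcal/mol reaction energy at ωB97M-V/def2-TZVP//B3LYP-D3(BJ)/ma-def2-SVP (with p functions on hydrogen) in a conductor-like polarizable continuum model of water, in enthalpy, between the minima at the two ends of the path.

One question remains, and it concerns the bonds and the charges. By bond order is meant the Wiberg bond order in the IAO basis, by charge the IAO charge, at B3LYP-D3(BJ)/ma-def2-SVP (with p functions on hydrogen). I start at the saddle point with the bond that breaks: it shows a C8-C3 bond order of 0.32 at the transition state, and C8-C3 has covered 62% of the way to its product bond order. The two carbon-oxygen bonds of the leaving group come next, with an O1-C8 bond order of 1.74 and an O9-C8 bond order of 1.75. Toward the nitro group I find a C3-N5 bond order of 1.15. For the charges I go atom by atom along the path. The reacting carbon of the ring side has -0.14 e on C3 at the reactant end of the path and -0.21 e on C3 at the transition state. The carboxylate carbon has 0.53 e on C8 at the reactant end of the path and 0.60 e on C8 at the transition state.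

The blind forecast that the transition state would be central does not hold: the saddle point is late.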